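`F[B-:7](F)([CH2:5][CH:8]=[CH2:2])[N+:4](CC1OCCO1)=[CH2:6]`

Here is the step, and keep your eye on two bonds, C2-C6 and C5-B7: `F[B-:7](F)([CH2:5][CH:8]=[CH2:2])[N+:4](CC1OCCO1)=[CH2:6]>>F[B:7](F)[N:4](CC1OCCO1)[CH2:6][CH2:2][CH:8]=[CH2:5]`. C2-C6 forms, and C5-B7 breaks. As drawn, from left to right, this step is a transfer of the allyl group from boron to the imine carbon within the adduct of an allylborane with an imine, over a ring of six, giving an aminoborane.

What else changes in the drawing? Follow the allyl chain from C5 through C8 to C2. C8-C5 rises to a double bond, and C2-C8 drops to a single bond. Now look at the nitrogen side, where N4-C6 drops to a single bond. Check the formal charges too: on the left, B7 carries a negative charge and N4 a positive one, and on the right neither carries a charge. B7 keeps its two fluorines. N4 keeps its side chain, a methylene joined to a five-membered ring with two oxygens.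

How do the reacting atoms lie at the saddle point? They form a ring of six atoms, in a boat.

That saddle point and the minima on both sides were optimised at B3LYP-D3(BJ)/def2-SVP, and every other level here is a single point on those structures. You have two open questions. How high is the barrier at each level? How far does the number differ from one level to the next? The level is B3LYP-D3(BJ)/def2-SVP in the gas phase, the energies are given in electronic energy and a barrier is counted from the reactant at its lowest located minimum, unless something else is named.

Take the shifts before the barriers. Change the basis set alone: set against B3LYP-D3(BJ)/def2-SVP, B3LYP-D3(BJ)/def2-TZVP//B3LYP-D3(BJ)/def2-SVP raises the barrier, counted from the reactant at its lowest located minimum, by 1.6 kcal/mol; both barriers are in electronic energy in the gas phase. Now change the method too: set against B3LYP-D3(BJ)/def2-SVP, ωB97M-V/def2-TZVP//B3LYP-D3(BJ)/def2-SVP raises the barrier, counted from the reactant at its lowest located minimum, by 4.7 kcal/mol; both barriers are in electronic energy in the gas phase.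

And the barriers themselves, in the same order of levels? With the saddle point and the minima on both sides kept as optimised at B3LYP-D3(BJ)/def2-SVP, the barrier in electronic energy above the reactant at its lowest located minimum in the gas phase comes to 11.2 kcal/mol at B3LYP-D3(BJ)/def2-SVP, 12.8 kcal/mol at B3LYP-D3(BJ)/def2-TZVP and 15.9 kcal/mol at ωB97M-V/def2-TZVP.

Now turn to the two ends of the path. What separates `C=CC[B-](F)(F)[N+](=C)CC1OCCO1` and `C=CCCN(CC1OCCO1)B(F)F`? Keep the same order of levels. The calculation starts you with a -25.6 kcal/mol reaction energy at B3LYP-D3(BJ)/def2-SVP in the gas phase, in electronic energy, between the reactant and the product, each at its lowest located minimum. Next comes a -24.5 kcal/mol reaction energy at B3LYP-D3(BJ)/def2-TZVP//B3LYP-D3(BJ)/def2-SVP in the gas phase, in electronic energy, between the reactant and the product, each at its lowest located minimum. The third entry is a -25.3 kcal/mol reaction energy at ωB97M-V/def2-TZVP//B3LYP-D3(BJ)/def2-SVP in the gas phase, in electronic energy, between the reactant and the product, each at its lowest located minimum.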